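Two bonds have to be made and two broken in `CCC[CH2:5][OH:8].C[C@@H](C(F)(F)F)[CH:6]=[O:1]>>CCC[CH:5]=[O:8].C[C@@H](C(F)(F)F)[CH2:6][OH:1]`: H5-C6 and H8-O1 form, H5-C5 and O8-H8 break. As drawn, from left to right, this step is an uncatalysed transfer of two hydrogens from an alcohol to a carbonyl group. Let us read the structures slowly on the board. The alcohol `CCC[CH2:5][OH:8]` carries H5 on C5 and H8 on O8. The other molecule, `C[C@H]([CH:6]=[O:1])C(F)(F)F`, holds its carbonyl group between C6 and O1, with the trifluoromethyl group on the neighbouring carbon. H5 travels from C5 to C6, and H8 travels from O8 to O1. C5-O8 rises to a double bond, and C6-O1 drops to a single bond. On the right of the arrow we have `CCC[CH:5]=[O:8]`, whose carbonyl group stands at C5 and O8, and `C[C@H]([CH2:6][OH:1])C(F)(F)F`, whose alcohol group stands at C6 and O1.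

We locate the saddle point and the minima on both sides at B3LYP-D3(BJ)/def2-SVP in gas phase, and each further level we write up is a single point on those geometries. How high does the saddle point stand above the separated molecules? How far apart do the levels put that height? And what lies between the two sides of the arrow? What follows is electronic energy at B3LYP-D3(BJ)/def2-SVP in the gas phase, with each barrier counted from the separated molecules, wherever nothing else is named.

We write the shifts down before any barrier. We begin with the dispersion term: at B3LYP-D3(BJ)/def2-SVP, in electronic energy, the D3(BJ) dispersion term lowers the barrier, counted from the separated molecules, by 6.1 kcal/mol. Next we hold the dispersion term in place and swap the basis set: going from B3LYP-D3(BJ)/def2-SVP to B3LYP-D3(BJ)/6-31G(d)//B3LYP-D3(BJ)/def2-SVP, in electronic energy in the gas phase, raises the barrier, counted from the separated molecules, by 2.7 kcal/mol. Now we bring in another functional, with two basis sets in turn. For the first of these, going from B3LYP-D3(BJ)/def2-SVP to M06-2X/6-311+G(d,p)//B3LYP-D3(BJ)/def2-SVP, in electronic energy in the gas phase, raises the barrier, counted from the separated molecules, by 7.6 kcal/mol. For the second, going from B3LYP-D3(BJ)/def2-SVP to M06-2X/def2-TZVP//B3LYP-D3(BJ)/def2-SVP, in electronic energy in the gas phase, raises the barrier, counted from the separated molecules, by 7.5 kcal/mol. Our remaining level keeps the basis set of the geometry's own level and carries yet another functional: going from B3LYP-D3(BJ)/def2-SVP to PBE0-D3(BJ)/def2-SVP//B3LYP-D3(BJ)/def2-SVP, in electronic energy in the gas phase, lowers the barrier, counted from the separated molecules, by 2.2 kcal/mol.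

Now the barriers themselves, in that same order, with the geometry's own level at the head of the row. In the calculation, the barrier in electronic energy above the separated molecules in the gas phase, always with the saddle point and the minima on both sides as optimised at B3LYP-D3(BJ)/def2-SVP, comes to 15.8 kcal/mol at B3LYP-D3(BJ)/def2-SVP, 21.9 kcal/mol at B3LYP/def2-SVP, 18.5 kcal/mol at B3LYP-D3(BJ)/6-31G(d), 23.4 kcal/mol at M06-2X/6-311+G(d,p), 23.3 kcal/mol at M06-2X/def2-TZVP and 13.6 kcal/mol at PBE0-D3(BJ)/def2-SVP.

That leaves the energy between the two sides of the arrow, taken in the same order. The geometry's own level gives a reaction energy of -4.4 kcal/mol between the separate, relaxed molecules of the two sides, in electronic energy at B3LYP-D3(BJ)/def2-SVP in the gas phase. Next on the board stands a reaction energy of -4.0 kcal/mol between the separate, relaxed molecules of the two sides, in electronic energy at B3LYP/def2-SVP//B3LYP-D3(BJ)/def2-SVP in the gas phase. Then we write a reaction energy of -4.3 kcal/mol between the separate, relaxed molecules of the two sides, in electronic energy at B3LYP-D3(BJ)/6-31G(d)//B3LYP-D3(BJ)/def2-SVP in the gas phase, and beside it a reaction energy of -4.3 kcal/mol between the separate, relaxed molecules of the two sides, in electronic energy at M06-2X/6-311+G(d,p)//B3LYP-D3(BJ)/def2-SVP in the gas phase. The row goes on with a reaction energy of -4.1 kcal/mol between the separate, relaxed molecules of the two sides, in electronic energy at M06-2X/def2-TZVP//B3LYP-D3(BJ)/def2-SVP in the gas phase. It closes with a reaction energy of -4.4 kcal/mol between the separate, relaxed molecules of the two sides, in electronic energy at PBE0-D3(BJ)/def2-SVP//B3LYP-D3(BJ)/def2-SVP in the gas phase.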